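On the left of `COc1cccc([C@:5]2(C(F)(F)F)[CH2:9][C:6](=O)[O:4]2)c1>>COc1cccc([C:5](C(F)(F)F)=[CH2:9])c1.O=[C:6]=[O:4]`, C5 carries a trifluoromethyl group and a phenyl ring with a methoxy group in the meta position. C5 is also bonded to O4 and to the methylene carbon C9. C6, the carbonyl carbon, is bonded to both C9 and O4. The reactant contains a lactone ring of four members.

Which bonds must change? C9-C6 breaks, and C5-O4 breaks. C9-C5 rises to a double bond in the alkene, and O4-C6 rises to a double bond in carbon dioxide. As drawn, from left to right, this step is a loss of carbon dioxide from a beta-lactone ([2+2] cycloreversion to an alkene).

How high is the saddle point on this path, and what becomes of that figure from one kind of energy to the next? One convention comes ahead of any number: barriers are counted from the reactant at its lowest located minimum; unless something else is named they are given in electronic energy, in the gas phase, at ωB97M-V/def2-TZVP//B3LYP-D3(BJ)/def2-SVP. The starting figure for this step is a barrier in electronic energy above the reactant at its lowest located minimum at ωB97M-V/def2-TZVP//B3LYP-D3(BJ)/def2-SVP in the gas phase that comes to 45.9 kcal/mol.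

What does zero-point energy do to that figure? Zero-point energy is the vibrational energy that a molecule keeps even at absolute zero. With this term, the step has a barrier in electronic energy with zero-point energy above the reactant at its lowest located minimum at ωB97M-V/def2-TZVP//B3LYP-D3(BJ)/def2-SVP in the gas phase that comes to 43.8 kcal/mol. Going from electronic energy to electronic energy with zero-point energy at B3LYP-D3(BJ)/def2-SVP in the gas phase lowers the barrier, counted from the reactant at its lowest located minimum, by 2.1 kcal/mol.

Where does enthalpy place the saddle point? The calculation arrives at a barrier in enthalpy above the reactant at its lowest located minimum at ωB97M-V/def2-TZVP//B3LYP-D3(BJ)/def2-SVP in the gas phase that comes to 44.1 kcal/mol. Going from electronic energy to enthalpy at B3LYP-D3(BJ)/def2-SVP in the gas phase lowers the barrier, counted from the reactant at its lowest located minimum, by 1.8 kcal/mol.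

And free energy? In its harmonic form, the step has a barrier in free energy (harmonic, 1 atm) above the reactant at its lowest located minimum at ωB97M-V/def2-TZVP//B3LYP-D3(BJ)/def2-SVP in the gas phase that comes to 43.4 kcal/mol. Going from electronic energy to free energy (harmonic, 1 atm) at B3LYP-D3(BJ)/def2-SVP in the gas phase lowers the barrier, counted from the reactant at its lowest located minimum, by 2.5 kcal/mol.

What happens when the low modes are handled in another way? With the treatment after Grimme, the step shows a barrier in free energy (low modes after Grimme, 1 atm) above the reactant at its lowest located minimum at ωB97M-V/def2-TZVP//B3LYP-D3(BJ)/def2-SVP in the gas phase that comes to 43.4 kcal/mol.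

The standard state is the last thing to change. For the harmonic treatment, the computed figure is a barrier in free energy (harmonic, 1 M) above the reactant at its lowest located minimum at ωB97M-V/def2-TZVP//B3LYP-D3(BJ)/def2-SVP in the gas phase that comes to 43.4 kcal/mol. For the treatment after Grimme, the step has a barrier in free energy (low modes after Grimme, 1 M) above the reactant at its lowest located minimum at ωB97M-V/def2-TZVP//B3LYP-D3(BJ)/def2-SVP in the gas phase that comes to 43.4 kcal/mol.

Where does the path end? The step has a reaction energy in electronic energy between the minima at the two ends of the path at ωB97M-V/def2-TZVP//B3LYP-D3(BJ)/def2-SVP in the gas phase that comes to -11.8 kcal/mol. The geometry level gives a reaction energy in electronic energy between the minima at the two ends of the path at B3LYP-D3(BJ)/def2-SVP in the gas phase that comes to -14.7 kcal/mol.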